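How high is the barrier of the step `CCC[C:1]#[N+:9][CH2-:4].C[N:5]=[CH2:2]>>CCC[C:1]1=[N:9][CH2:4][N:5](C)[CH2:2]1`, and which number does the word "barrier" stand for here?

On the left, C1 carries a propyl group and is triply bonded to N9, which bears a formal positive charge; N9 in turn is bonded to C4, a methylene end with a formal negative charge. In the partner, C2 is a methylene end doubly bonded to N5, and N5 bears a methyl group. Two bonds form, C1-C2 and C4-N5, while C1-N9 drops to a double bond and C2-N5 drops to a single bond. The product `CCCC1=NCN(C)C1` holds a five-membered ring. The step drawn here, read from left to right, is a 1,3-dipolar cycloaddition of a nitrile ylide to an imine. Two questions are open: how far above the separated molecules does the saddle point stand, and how does that height read in each kind of energy?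

As the starting convention, the level is ωB97M-V/def2-TZVP//B3LYP-D3(BJ)/def2-SVP in the gas phase, the energies are given in electronic energy and a barrier is counted from the separated molecules, unless something else is named. The bare electronic energy comes first: the calculation places the saddle point at a barrier of 5.2 kcal/mol at ωB97M-V/def2-TZVP//B3LYP-D3(BJ)/def2-SVP in the gas phase, in electronic energy, above the separated molecules. Zero-point energy is the next kind to include, and with it the step has a barrier of 6.8 kcal/mol at ωB97M-V/def2-TZVP//B3LYP-D3(BJ)/def2-SVP in the gas phase, in electronic energy with zero-point energy, above the separated molecules. Enthalpy is next, and the calculation assigns the step a barrier of 6.2 kcal/mol at ωB97M-V/def2-TZVP//B3LYP-D3(BJ)/def2-SVP in the gas phase, in enthalpy, above the separated molecules. The barrier, counted from the separated molecules, moves by 1.0 kcal/mol when enthalpy takes the place of electronic energy at B3LYP-D3(BJ)/def2-SVP in the gas phase: the two values count as about the same. Free energy brings the next entry: the step carries a barrier of 18.5 kcal/mol at ωB97M-V/def2-TZVP//B3LYP-D3(BJ)/def2-SVP in the gas phase, in free energy (harmonic, 1 atm), above the separated molecules. The barrier, counted from the separated molecules, rises by 13.3 kcal/mol when free energy (harmonic, 1 atm) takes the place of electronic energy at B3LYP-D3(BJ)/def2-SVP in the gas phase.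

What remains is the handling of the soft vibrations. The treatment of low modes after Grimme gives each vibration an entropy between that of a harmonic oscillator and that of a free rotor, closer to the rotor the softer the vibration, while zero-point energy and enthalpy stay harmonic. Under that treatment the step carries a barrier of 19.0 kcal/mol at ωB97M-V/def2-TZVP//B3LYP-D3(BJ)/def2-SVP in the gas phase, in free energy (low modes after Grimme, 1 atm), above the separated molecules.

One choice stays open: which standard state does the free energy refer to? With harmonic vibrations the calculation arrives at a barrier of 16.6 kcal/mol at ωB97M-V/def2-TZVP//B3LYP-D3(BJ)/def2-SVP in the gas phase, in free energy (harmonic, 1 M), above the separated molecules. With low modes after Grimme the same choice leads to a barrier of 17.1 kcal/mol at ωB97M-V/def2-TZVP//B3LYP-D3(BJ)/def2-SVP in the gas phase, in free energy (low modes after Grimme, 1 M), above the separated molecules.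

Where does the step lead? The step shows a reaction energy of -59.0 kcal/mol at B3LYP-D3(BJ)/def2-SVP in the gas phase, in electronic energy, between the minima at the two ends of the path. It also carries a reaction energy of -66.0 kcal/mol at ωB97M-V/def2-TZVP//B3LYP-D3(BJ)/def2-SVP in the gas phase, in electronic energy, between the minima at the two ends of the path.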